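The pentafluorophenyl member is drawn as `CC(C)(c1c(F)c(F)c(F)c(F)c1F)[C:2]#[CH:5].C[S:9][OH:6]>>CC(C)(c1c(F)c(F)c(F)c(F)c1F)/[CH:2]=[CH:5]/[S@:9](C)=[O:6]`, and the 3-chlorophenyl member as `CC(C)(c1cccc(Cl)c1)[C:2]#[CH:5].C[S:9][OH:6]>>CC(C)(c1cccc(Cl)c1)/[CH:2]=[CH:5]/[S@:9](C)=[O:6]`. The two reactions drawn here belong to one class: read from left to right, each is a syn addition of a sulfenic acid to an alkyne over five centres, giving the vinyl sulfoxide.

The single change between the two structures is the substitution of the benzene ring on the alkyne: five fluorine atoms, on every ring carbon but the point of attachment, in the pentafluorophenyl member; one chlorine atom, meta to the point of attachment, in the 3-chlorophenyl member, whose other four free ring positions bear hydrogen. Everything else is common to both members. Each alkyne is terminal: C5 bears a hydrogen, and C2 bears a quaternary carbon that holds two methyl groups and the ring. The partner in both reactions is one sulfenic acid, in which S9 carries a methyl group and O6, and O6 carries H6. Two bonds form, C2-H6 and C5-S9, and one breaks, O6-H6. C2-C5, a triple bond in the alkyne, is a double bond in the product. The changed group sits further off from the reacting atoms: the quaternary carbon stands between the ring and C2, and that carbon forms and breaks no bond. Each product is a vinyl sulfoxide, in which C2 holds the former H6 and the quaternary carbon, C5 holds its hydrogen and S9, and S9 carries the methyl group and a doubly bonded O6.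

The geometries come from B3LYP-D3(BJ)/def2-SVP for both kinds of energy, the harmonic frequencies from the same level; the two barriers have the same kind of zero: the separated molecules; a gap is called only where it is larger than 1.0 kcal/mol; the numbers compared are barriers at B3LYP-D3(BJ)/def2-SVP in the gas phase; a free energy here means 298.15 K and an ideal gas at 1 atm for every molecule; the free energy, unlike the electronic energy, counts that two separate molecules give up free motion to reach one saddle point. For the pentafluorophenyl member the barrier in electronic energy is 6.5 kcal/mol, for the 3-chlorophenyl member it is 8.5 kcal/mol: the pentafluorophenyl member has the lower barrier, by 2.0 kcal/mol. The pentafluorophenyl member's barrier stands at 17.6 kcal/mol and the 3-chlorophenyl member's at 19.4 kcal/mol in free energy, a gap of 1.8 kcal/mol with the pentafluorophenyl member as the lower. Between electronic energy and free energy the two barriers move by +11.1 kcal/mol (the pentafluorophenyl member) and +10.9 kcal/mol (the 3-chlorophenyl member): the gap (the 3-chlorophenyl member's barrier less the pentafluorophenyl member's) goes from +2.0 kcal/mol to +1.8 kcal/mol and so moves by 0.2 kcal/mol. Over 274 counted pairs, made of 197 reactions of this class, the same change of the kind of energy moves a barrier by 10.3 kcal/mol in the median and a pair's gap by 0.3 kcal/mol, sizes without sign; eight of ten gaps move by 0.7 kcal/mol or less; the order that is called in electronic energy, in 119 pairs, stands in free energy in 101, is turned round in none and is too close to call in 18; this pair is among those counted. Turning to a further pair of the class, the gap in electronic energy stands for the gap in free energy, give or take 0.7 kcal/mol in eight cases of ten; a single barrier is another matter: its median move, 10.3 kcal/mol, is at least twice the gap's, 0.3 kcal/mol; none of these numbers says how accurate the harmonic treatment is. Here the gap moves by 0.2 kcal/mol, which is within the allowance of 0.7 kcal/mol; and the order stands: the lower barrier is the pentafluorophenyl member's in electronic energy and in free energy.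

How often such an estimate holds was counted on some computed cases of the class; for further cases it may hold less often.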